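Look at what the two paths share before you look at anything else. They start from the same two molecules, `CC(C)(C)[C:6]#[N+:4][CH2-:9]` and `CS[C:5]#[CH:3]`. Read the molecule with the tert-butyl group from left to right: that group is on C6, N4 carries a formal plus charge, and the methylene end C9 carries a formal minus charge. The other molecule has a triple bond between C5, which bears the methylthio group, and C3, which bears a hydrogen.

What do both paths do with these atoms? Each joins C6 and C9 to the two carbons of the triple bond. Each makes two new bonds, each product holds a ring of five atoms, and in both products the link between C5 and C3 is drawn as a double bond, as is the link between C6 and N4, which also starts as a triple bond.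

Where is the fork, then? It lies in which carbon meets which. C6 is the substituted carbon of its molecule, and C5 is the substituted carbon of the other. One path is the substituted carbon at substituted carbon path: `CC(C)(C)[C:6]#[N+:4][CH2-:9].CS[C:5]#[CH:3]>>CS[C:5]1=[CH:3][CH2:9][N:4]=[C:6]1C(C)(C)C`. Here C6-C5 forms, C9-C3 forms, and you arrive at `CSC1=CCN=C1C(C)(C)C`, where the carbons bearing the tert-butyl and methylthio groups are bonded to each other. The rival is the substituted carbon at unsubstituted carbon path: `CC(C)(C)[C:6]#[N+:4][CH2-:9].CS[C:5]#[CH:3]>>CS[C:5]1=[CH:3][C:6](C(C)(C)C)=[N:4][CH2:9]1`. Here C6-C3 forms, C9-C5 forms, and you arrive at `CS[C:5]1=[CH:3][C:6](C(C)(C)C)=[N:4][CH2:9]1`, where the methylthio carbon is bonded to C9.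

You now have three open questions. How far apart are the reacting carbons at each transition state? What barrier does each path have? What differs between the two transition states?

Keep one convention in view as we go: charges are IAO charges and bond orders are Wiberg bond orders in the IAO basis, at B3LYP-D3(BJ)/def2-SVP. Take the substituted carbon at substituted carbon path. Which of its two new bonds is the shorter at the saddle point? C9-C3 at the transition state of the substituted carbon at substituted carbon path, 2.46 Å, is shorter than C6-C5, 2.53 Å. Now the rival. On the substituted carbon at unsubstituted carbon path the reacting atoms form a ring of five atoms at the transition state. Ask the same question there. C6-C3 at the transition state of the substituted carbon at unsubstituted carbon path, 2.39 Å, is shorter than C9-C5, 2.68 Å. And how far along the way are these two structures? The transition state is early in both paths.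

Now for the energies, and you need their terms before any number: the level is ωB97M-V/def2-TZVP//B3LYP-D3(BJ)/def2-SVP in the gas phase, the energies are given in electronic energy and a barrier is counted from the separated molecules, unless something else is named. What barrier does each path have? Going from the substituted carbon at unsubstituted carbon path to the substituted carbon at substituted carbon path lowers the barrier in electronic energy above the separated molecules at ωB97M-V/def2-TZVP//B3LYP-D3(BJ)/def2-SVP in the gas phase by 1.1 kcal/mol, from 4.4 kcal/mol to 3.3 kcal/mol. That brings you to the verdict of the calculation: the substituted carbon at substituted carbon path is favoured over the substituted carbon at unsubstituted carbon path, of the paths computed.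

What sets the two transition states apart? Begin at the two ends of the molecule with the tert-butyl group: the two paths are about the same in the charge on C6 and the charge on C9, all at the transition state. Then turn to the two carbons of the triple bond. The substituted carbon at substituted carbon path has C5 with a charge of -0.22 e at the transition state of the substituted carbon at substituted carbon path and C3 with a charge of -0.28 e. Keep the atoms in the same order for the rival, which has C5 with a charge of -0.25 e at the transition state of the substituted carbon at unsubstituted carbon path and C3 with a charge of -0.26 e.

What about the far end of each path, the two products? The reaction energy in electronic energy between the separate, relaxed molecules of the two sides at ωB97M-V/def2-TZVP//B3LYP-D3(BJ)/def2-SVP in the gas phase on the substituted carbon at unsubstituted carbon path, -100.0 kcal/mol, is lower than that on the substituted carbon at substituted carbon path, -97.2 kcal/mol.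

Finally, go back to the two barriers and compare them at the level of the geometries. The barrier in electronic energy above the separated molecules at B3LYP-D3(BJ)/def2-SVP in the gas phase on the substituted carbon at substituted carbon path, 0.1 kcal/mol, is lower than that on the substituted carbon at unsubstituted carbon path, 1.4 kcal/mol.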